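`c1ccc(O[C:2]([CH:8]=[C:4]=[O:10])=[O:5])cc1.[CH:7]#[CH:3]>>c1ccc(O[c:2]2[cH:8][c:4](=[O:10])[cH:3][cH:7][o:5]2)cc1`

`CC(=O)OC[C:2](=[O:5])[CH:8]=[C:4]=[O:10].[CH:7]#[CH:3]>>CC(=O)OC[c:2]1[o:5][cH:7][cH:3][c:4](=[O:10])[cH:8]1`

One class holds both reactions shown: taken from left to right as drawn, either one is a [4+2] cycloaddition of an alpha-oxoketene with an alkyne to a 4H-pyran-4-one.

The phenoxy member and the acetoxymethyl member share one reacting frame. On the left-hand side of each stand two molecules: the alkyne, with C7 and C3 joined by a triple bond, and an oxoketene, in which O10 is double-bonded to C4, C4 double-bonded to C8, C8 singly bonded to C2, and C2 double-bonded to O5. On the right-hand side stands one molecule, with a six-membered ring that holds one oxygen atom. The ring runs through O5, C2, C8, C4, C3 and C7, and O10 stands outside it on C4. Two bonds form, O5-C7 and C4-C3, and no connection between two atoms is gone. O5-C2 and C8-C4 each drop to a single bond, C2-C8 rises to a double bond, and C7-C3 goes from triple to double. The one group that is changed stands on C2: a phenoxy group, bound through its oxygen, in the phenoxy member, and an acetoxymethyl group, bound through its methylene carbon, in the acetoxymethyl member. On the left-hand side C2 is a carbonyl carbon; on the right-hand side it is a ring carbon between O5 and C8. On both sides the group sits directly on an atom whose bonds change.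

One definition serves both members: right-hand side less left-hand side, taken between the separate, relaxed molecules of the two sides; which member has the lower, that is the more negative, reaction energy is said only for differences above 1.0 kcal/mol; the reaction energies compared come from the single level B3LYP-D3(BJ)/def2-SVP, for the gas phase; the structures of reactants and products were optimised once, at B3LYP-D3(BJ)/def2-SVP, and their harmonic frequencies come from that level too; free energy is meant at 298.15 K, with each molecule as an ideal gas at 1 atm; both reactions join two molecules into one; the entropy lost with the free motion of two molecules enters only the free energy, with a plus sign.

For the reaction energy in electronic energy the calculation returns -51.4 kcal/mol for the phenoxy member and -61.4 kcal/mol for the acetoxymethyl member: a difference of 10.0 kcal/mol, and the acetoxymethyl member lies lower.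

Taken in free energy, the reaction energy is -34.3 kcal/mol in the phenoxy member's case and -44.1 kcal/mol in the acetoxymethyl member's, so that the acetoxymethyl member lies 9.8 kcal/mol lower.

The acetoxymethyl member's reaction energy less the phenoxy member's equals the energy of an exchange on paper, in which the acetoxymethyl member's reaction runs forwards and the phenoxy member's backwards.

Between electronic energy and free energy the shifts in reaction energy are +17.1 kcal/mol for the phenoxy member, +17.3 kcal/mol for the acetoxymethyl member: the difference goes from -10.0 kcal/mol to -9.8 kcal/mol, a change of 0.2 kcal/mol.

For 333 pairs from 229 reactions of the class, a reaction energy shifts by 18.8 kcal/mol in the median, a difference by 0.5 kcal/mol (sizes only); eight in ten differences change by 1.1 kcal/mol at most; 217 pairs can be ranked in electronic energy, and in free energy the ranking is unchanged in 201, reversed in none and lost, as too close, in 16; this pair is part of that count.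

If the pair is a new one of this class, the difference in electronic energy is kept as the estimate in free energy, with 1.1 kcal/mol either way covering eight cases out of ten; the lower member stays the lower in 201 of 217 pairs that can be ranked; one reaction energy alone shifts by 18.8 kcal/mol in the median, at least double the 0.5 kcal/mol of a difference; the counts compare one setting with the other and give no verdict on the harmonic treatment.

This pair's own difference changes by 0.2 kcal/mol between the two settings, within the rule's 1.1 kcal/mol; and the acetoxymethyl member keeps the lower reaction energy from electronic energy to free energy.

How often such an estimate holds was counted on some computed cases of the class; for further cases it may hold less often.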